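`[CoH:4]<-1(<-[C-:1]#[O+])(<-[C-]#[O+])(<-[CH2:5]=[CH:3]1[C@H]1[C@H](SC(C)=O)N=C(O1)c1ccc(cc1)Br)<-[P:2](C)(C)C`

Next to the cobalt sit H4, a hydride, and the alkene C3-C5, held side-on; C3 carries an oxazoline ring, and that ring bears a thioacetate and a bromophenyl group. Written out, the cobalt hydride alkene complex goes to its alkyl like this: `[CoH:4]<-1(<-[C-:1]#[O+])(<-[C-]#[O+])(<-[CH2:5]=[CH:3]1[C@H]1[C@H](SC(C)=O)N=C(O1)c1ccc(cc1)Br)<-[P:2](C)(C)C>>[Co:4](<-[C-:1]#[O+])(<-[C-]#[O+])([CH2:5][CH2:3][C@@H]1OC(=N[C@H]1SC(=O)C)c1ccc(Br)cc1)<-[P:2](C)(C)C`. In the starting complex Co4 holds trimethylphosphine and two carbon monoxide ligands. What happens here is a hydride shift from cobalt to the inner carbon of a bound alkene. C3-H4 forms while Co4-H4 and Co4-C3 turn into an agostic contact. Energies and structures were taken from OrbMol v2 (a neural network potential); OrbMol v2 was fitted to ωB97M-V/def2-TZVPD, and a small network taught at this level on similar steps corrected energies and geometries alike. All three points were computed as singlets. This is a single step of the cycle, from a complex treated as formed. No other reactive group of the molecule was tried, and no rearranged form was calculated.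

The forecaster had the drawing, the kind of step, the method and a note on the starting form, but no number. The forecaster read a crowded five-coordinate hydride, with H4 opposite P2 and the alkene lying in the plane of the two carbon monoxide ligands. It reasoned that the alkene had to swing round before C3 could reach H4, and that part of the climb paid for lost back-donation and a weakened alkene hold. It judged that the strong donor P2 loosened and polarised Co4-H4, which made H4 more hydridic and eased its departure, while the carbon monoxide ligands drew charge away and left the alkene more electrophilic. It expected C3 to take H4 and C5 to stay on the metal as an unhindered primary alkyl, and it added a modest cost for delivering hydrogen to the more crowded carbon. The forecaster then weighed a new carbon-hydrogen bond and a metal-alkyl bond against the lost alkene hold and the lost metal-hydride bond, and it judged the step slightly uphill, with the electron-poor alkyl only partly propped by an agostic or ring contact. It pictured the saddle point as a tight triangle of Co4, H4 and C3, with H4 still near the metal and the new bond long but well advanced.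

Take the energies first. The scale is gas-phase electronic energy, from the starting form. The step climbs over a 9.4 kcal/mol barrier. One initial conformer stands behind the barrier. The guess for the barrier, 13.0 kcal/mol, lay 3.6 kcal/mol too high. The end lies 4.4 kcal/mol above the start, with a return barrier of 5.0 kcal/mol. For the end minus the start the forecast was 4.0 kcal/mol, 0.4 kcal/mol too low.

Now the geometry, beginning with the alkene. At the start the alkene lies across the line from Co4 to H4, so its turn is part of the climb. The angle C5-Co4-H4 is 90° in the transition state. How far has the hydrogen travelled at the transition state? At the saddle point C3-H4 is 1.64 Å, after the step 1.21 Å, and on C3-H4 at the saddle point the forecaster said 1.68 Å, which is 0.04 Å too long. Co4-H4 moves from 1.46 Å before the step to 1.50 Å at the transition state and to 1.66 Å after the step, and for Co4-H4 in the transition structure the forecast was 1.53 Å, 0.03 Å too long. What becomes of the two alkene carbons on the metal? Before the step Co4-C3 is 2.06 Å, at the saddle point 2.11 Å, after the step 2.15 Å, and at the saddle point Co4-C5 is 2.07 Å, after the step 1.96 Å. C3-C5 is 1.40 Å before the step, 1.40 Å in the transition state and 1.48 Å after the step, and Co4-C1 is 1.77 Å before the step, 1.78 Å in the transition state and 1.81 Å after the step. On Co4, P2 starts opposite H4, and at the end it still stands opposite H4, and Co4-P2 goes from 2.24 Å before the step to 2.16 Å in the transition state and to 2.13 Å after the step. At the end H4 and C3 are held by Co4 in an agostic contact that is not drawn. One last note for the energies: the electronic energies include no zero-point energy, while a hydrogen moves in this step.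

Which carbon ends on cobalt was set by the drawing and not found by the calculation.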